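`CC(=O)[CH:6]=[N+:4]=[N-:8].C[C:5]([N+](=O)[O-])=[CH2:2]`

Notes to self on the ring of atoms where everything happens: C6, N4, N8, C2 and C5, a ring of five reacting atoms at the saddle point, with the acetyl carbonyl group s-cis to the reacting double bond beside it. The whole step is `CC(=O)[CH:6]=[N+:4]=[N-:8].C[C:5]([N+](=O)[O-])=[CH2:2]>>CC(=O)[C@H:6]1[N:4]=[N:8][CH2:2][C@:5]1(C)[N+](=O)[O-]`. One partner is `CC(=O)[CH:6]=[N+:4]=[N-:8]`, where an acetyl group sits on C6 and the chain runs from C6 through N4 to the terminal N8. The other partner is `C[C:5]([N+](=O)[O-])=[CH2:2]`, with a methyl and a nitro group on C5 and a plain methylene end at C2. Two bonds form: C6-C5 is a new bond, and N8-C2 is a new bond. Inside the partners, C6-N4 drops to a single bond and C5-C2 drops to a single bond. The product `CC(=O)[C@H]1N=NC[C@]1(C)[N+](=O)[O-]` holds all five atoms in one ring, with the acetyl group and the nitro-bearing carbon as neighbours.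

All structures, the saddle point and the minima on both sides, were optimised at B3LYP-D3(BJ)/def2-SVP in the gas phase. Every other level is a single point on those structures. Convention before any energy: what follows is electronic energy at B3LYP-D3(BJ)/def2-SVP in the gas phase wherever nothing else is named, with each barrier counted from the separated molecules.

Questions to keep apart. How high is the barrier at the geometry's own level? What does each change of level do to it, and by how much?

Shifts come ahead of the barriers, going through the names in order. With the dispersion term absent from the name and the other basis set in place, in electronic energy in the gas phase, the change from B3LYP-D3(BJ)/def2-SVP to B3LYP/6-31G(d)//B3LYP-D3(BJ)/def2-SVP raises the barrier, counted from the separated molecules, by 8.3 kcal/mol. With the dispersion term kept, in electronic energy in the gas phase, the change from B3LYP-D3(BJ)/def2-SVP to B3LYP-D3(BJ)/6-31G(d)//B3LYP-D3(BJ)/def2-SVP lowers the barrier, counted from the separated molecules, by 1.2 kcal/mol. For the level with the triple-zeta basis set, in electronic energy in the gas phase, the change from B3LYP-D3(BJ)/def2-SVP to M06-2X/def2-TZVP//B3LYP-D3(BJ)/def2-SVP raises the barrier, counted from the separated molecules, by 6.3 kcal/mol. For the last name, in electronic energy in the gas phase, the change from B3LYP-D3(BJ)/def2-SVP to ωB97X-D/def2-SVP//B3LYP-D3(BJ)/def2-SVP raises the barrier, counted from the separated molecules, by 3.1 kcal/mol.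

Now the barriers themselves, same order of names: on the geometries optimised at B3LYP-D3(BJ)/def2-SVP, the saddle point's and those of the minima on both sides, the barrier in electronic energy above the separated molecules in the gas phase comes to 12.8 kcal/mol at B3LYP-D3(BJ)/def2-SVP, 21.1 kcal/mol at B3LYP/6-31G(d), 11.6 kcal/mol at B3LYP-D3(BJ)/6-31G(d), 19.1 kcal/mol at M06-2X/def2-TZVP and 16.0 kcal/mol at ωB97X-D/def2-SVP.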